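As a synthetic chemist I start with the drawing: `COc1cccc(/[CH:6]=[CH:7]/[O:8][CH2:1][CH:9]=[CH2:2])c1>>COc1cccc([C@@H:6]([CH2:2][CH:9]=[CH2:1])[CH:7]=[O:8])c1`. C6 carries an aryl ring with a methoxy group meta to the attachment point, and C7 next door carries O8. On the other side of O8 sits a plain allyl unit, C1, C9 and C2, with no substituent on any of its carbons.

As drawn, from left to right, this step is a Claisen-type [3,3]-sigmatropic rearrangement of an allyl vinyl or allyl aryl ether, sulfide or amine.

The new bond C6-C2 forms and O8-C1 breaks. C7-O8 rises to a double bond and C1-C9 rises to a double bond, while C6-C7 drops to a single bond and C9-C2 drops to a single bond. The product is an aldehyde: C6 now holds the aryl ring, C7 and the allyl unit through C2. At the saddle point the reacting atoms form a ring of six atoms, a boat, lying roughly as in the boat form of cyclohexane.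

What should that climb cost? From the structures one would expect the aryl ring on C6 to ease it through conjugation. The forecaster judged that the meta methoxy group would change little. A boat should sit above a chair, and the forecaster reasoned that the aryl help would only partly offset that penalty. The forecaster reasoned that the step would trade a carbon-oxygen single bond and a carbon-carbon double bond for a carbon-carbon single bond and a stronger carbon-oxygen double bond. It also expected conjugation between C6-C7 and the ring to be lost. The forecaster concluded that the carbonyl gain would outweigh that loss and that the step would run downhill.

Now to the climb itself. Energies are given in electronic energy at ωB97M-V/def2-TZVP//B3LYP-D3(BJ)/def2-SVP in the gas phase and a barrier is counted from the reactant at its lowest located minimum, unless something else is named. The saddle point of the step comes with a 36.0 kcal/mol barrier above the reactant at its lowest located minimum, in electronic energy at ωB97M-V/def2-TZVP//B3LYP-D3(BJ)/def2-SVP in the gas phase. The blind forecast of 33.0 kcal/mol for the barrier in electronic energy above the reactant at its lowest located minimum at ωB97M-V/def2-TZVP//B3LYP-D3(BJ)/def2-SVP in the gas phase lies 3.0 kcal/mol under the calculated value.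

A second starting point is the minimum at the reactant end of the path. Counted from there, the same saddle point carries a 35.6 kcal/mol barrier above the minimum at the reactant end of the path, in electronic energy at ωB97M-V/def2-TZVP//B3LYP-D3(BJ)/def2-SVP in the gas phase.

Next come the same geometries at other levels. On the geometries optimised at B3LYP-D3(BJ)/def2-SVP, the saddle point's and those of the minima on both sides, the barrier in electronic energy above the reactant at its lowest located minimum in the gas phase comes to 29.3 kcal/mol at B3LYP-D3(BJ)/def2-SVP, 31.6 kcal/mol at B3LYP/6-31G(d), 27.8 kcal/mol at B3LYP-D3(BJ)/def2-TZVP and 36.0 kcal/mol at ωB97M-V/def2-TZVP. Taking the geometry's own level as the reference, in electronic energy in the gas phase, the change from B3LYP-D3(BJ)/def2-SVP to B3LYP/6-31G(d)//B3LYP-D3(BJ)/def2-SVP raises the barrier, counted from the reactant at its lowest located minimum, by 2.3 kcal/mol. On the same reference, in electronic energy in the gas phase, the change from B3LYP-D3(BJ)/def2-SVP to B3LYP-D3(BJ)/def2-TZVP//B3LYP-D3(BJ)/def2-SVP lowers the barrier, counted from the reactant at its lowest located minimum, by 1.5 kcal/mol.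

That leaves where the step leads. The step has a -15.0 kcal/mol reaction energy between the reactant and the product, each at its lowest located minimum, in electronic energy at ωB97M-V/def2-TZVP//B3LYP-D3(BJ)/def2-SVP in the gas phase. The blind forecast of -17.0 kcal/mol for the reaction energy in electronic energy between the reactant and the product, each at its lowest located minimum at ωB97M-V/def2-TZVP//B3LYP-D3(BJ)/def2-SVP in the gas phase lies 2.0 kcal/mol under the calculated value and counts as a hit. The path shows a -15.2 kcal/mol reaction energy between the minima at the two ends of the path, in electronic energy at ωB97M-V/def2-TZVP//B3LYP-D3(BJ)/def2-SVP in the gas phase. The path also shows a -12.5 kcal/mol reaction energy between the minima at the two ends of the path, in electronic energy at B3LYP-D3(BJ)/def2-SVP in the gas phase.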